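What happens to the atoms in `C[C:4](=[O:3])[SiH2:5]c1ccco1>>C[C:4][O:3][SiH2:5]c1ccco1`, bond by bond?

Two bonds are at stake: Si5-O3 forms and Si5-C4 breaks. As drawn, from left to right, this step is a 1,2-shift of silicon from carbon to oxygen in an acylsilane. In the reactant, C4 is a carbonyl carbon: it carries a methyl group, a double bond to O3 and a single bond to Si5. Si5 carries two hydrogens and a furan ring, joined through the ring carbon next to the ring oxygen. The furan ring has five atoms, four carbons and one oxygen. C4-O3 drops to a single bond. In the product, O3 bridges C4 and Si5, and C4 has two bonds as drawn, to its methyl carbon and to O3, with no hydrogen: a neutral carbene centre.

Every barrier is taken from the reactant at its lowest located minimum; one level serves throughout, B3LYP-D3(BJ)/def2-SVP, and the energies are electronic; no structure was relaxed in a solvent model: each such model acts on the gas-phase geometries as they are. This step's barrier is 35.2 kcal/mol in the gas phase and 36.0 kcal/mol in a conductor-like polarizable continuum model of acetonitrile: the change of medium shifts the barrier by +0.8 kcal/mol. Looking at all 105 counted steps of this class, the shifts centre on a median of +1.0 kcal/mol, with eight of ten inside +0.2 kcal/mol to +1.7 kcal/mol; this step is one of the counted; it lies within that span. When a further step of the class is taken up, add 1.0 kcal/mol to its barrier in the gas phase to estimate the one in the conductor-like model of acetonitrile; the margin that goes with the estimate is 0.8 kcal/mol, the farthest that the span runs from its median; the margin takes up the spread of the shift: how near a continuum model comes to a real solvent is another matter; the margin of this class is larger than half of its median shift (0.8 kcal/mol against 1.0 kcal/mol): in eight of ten counted steps the barrier shifts the same way, by +0.2 kcal/mol at one end and +1.7 kcal/mol at the other. On the present step 35.2 kcal/mol plus 1.0 kcal/mol comes out at 36.2 kcal/mol, beside 36.0 kcal/mol computed in the conductor-like model of acetonitrile, and that leaves 0.2 kcal/mol, inside the margin; with nothing added the gap would be 0.8 kcal/mol. With the geometries unchanged, a better level, ωB97M-V/def2-TZVP, gives this step a gas-phase barrier of 28.0 kcal/mol.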